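I start with what is drawn. The first molecule is `CC(C)C#[N+][O-]`, with labels `CC(C)[C:7]#[N+:2][O-:3]`. C7 carries an isopropyl group and is joined to N2. N2 bears the formal positive charge, O3 the negative one. The second molecule is `C=C(C)F`, with labels `C[C:9](F)=[CH2:5]`. C9 carries a methyl group and a fluorine. C5 is a plain methylene end. The product is `CC(C)[C:7]1=[N:2][O:3][CH2:5][C@:9]1(C)F`. Two bonds form: C7-C9 forms, and O3-C5 forms. C7-N2 drops to a double bond. C9-C5 drops to a single bond. The reacting atoms form a ring of five atoms at the transition state.

Now an estimate from the structures alone. The forecaster reasoned that both new bonds would close in one event. It reasoned that putting C7 on the carbon with methyl and fluorine would be the awkward orientation. The forecaster argued that the isopropyl group on C7 and a carbon becoming quaternary should get in each other's way. The forecaster thought that fluorine would help only slightly. The barrier was therefore expected to lie somewhat above that of an unencumbered addition of this kind. For the reaction energy, the forecaster reasoned that pi bonds traded for sigma bonds should release much energy, and that the ring and the quaternary carbon would take back only a small part.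

I need a convention before any number: what follows is electronic energy at ωB97M-V/def2-TZVP on geometries from B3LYP-D3(BJ)/def2-SVP in the gas phase wherever nothing else is named, with each barrier counted from the separated molecules. For this saddle point I get a barrier of 19.1 kcal/mol in electronic energy above the separated molecules at ωB97M-V/def2-TZVP//B3LYP-D3(BJ)/def2-SVP in the gas phase. The blind forecast of 15.0 kcal/mol for the barrier in electronic energy above the separated molecules at ωB97M-V/def2-TZVP//B3LYP-D3(BJ)/def2-SVP in the gas phase came out 4.1 kcal/mol too low. On the overall energy balance, the blind forecast of -48.0 kcal/mol for the reaction energy in electronic energy between the separate, relaxed molecules of the two sides at ωB97M-V/def2-TZVP//B3LYP-D3(BJ)/def2-SVP in the gas phase came out 2.6 kcal/mol too low.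

Next I walk through the kinds of energy. With zero-point energy, going from electronic energy to electronic energy with zero-point energy at B3LYP-D3(BJ)/def2-SVP in the gas phase moves the barrier, counted from the separated molecules, by 0.7 kcal/mol, which counts as about the same. For the enthalpy, going from electronic energy to enthalpy at B3LYP-D3(BJ)/def2-SVP in the gas phase moves the barrier, counted from the separated molecules, by 0.1 kcal/mol, which counts as about the same. The free energy of activation is the difference in free energy between the saddle point and the starting molecules, thermal and entropic terms included. Here it comes as a barrier of 32.6 kcal/mol in free energy (harmonic, 1 atm) above the separated molecules at ωB97M-V/def2-TZVP//B3LYP-D3(BJ)/def2-SVP in the gas phase. I treat the low modes differently and find a barrier of 33.0 kcal/mol in free energy (low modes after Grimme, 1 atm) above the separated molecules at ωB97M-V/def2-TZVP//B3LYP-D3(BJ)/def2-SVP in the gas phase. I change the standard state and have a barrier of 30.8 kcal/mol in free energy (harmonic, 1 M) above the separated molecules at ωB97M-V/def2-TZVP//B3LYP-D3(BJ)/def2-SVP in the gas phase. Both changes at once leave a barrier of 31.1 kcal/mol in free energy (low modes after Grimme, 1 M) above the separated molecules at ωB97M-V/def2-TZVP//B3LYP-D3(BJ)/def2-SVP in the gas phase.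

What remains is the level of theory, geometries untouched: on the geometries optimised at B3LYP-D3(BJ)/def2-SVP, the saddle point's and those of the minima on both sides, the barrier in electronic energy above the separated molecules in the gas phase comes to 14.2 kcal/mol at B3LYP-D3(BJ)/def2-SVP, 17.1 kcal/mol at PBE0-D3(BJ)/def2-TZVP, 18.1 kcal/mol at ωB97X-D/def2-SVP and 19.1 kcal/mol at ωB97M-V/def2-TZVP. One step along, going from B3LYP-D3(BJ)/def2-SVP to PBE0-D3(BJ)/def2-TZVP//B3LYP-D3(BJ)/def2-SVP, in electronic energy in the gas phase, raises the barrier, counted from the separated molecules, by 2.9 kcal/mol. Another step: going from B3LYP-D3(BJ)/def2-SVP to ωB97X-D/def2-SVP//B3LYP-D3(BJ)/def2-SVP, in electronic energy in the gas phase, raises the barrier, counted from the separated molecules, by 3.9 kcal/mol.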